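`CC/[CH:1]=[N+:7](/C)[O-:4].C[CH:3]=[CH2:9]`

Start with a ring of five atoms: C1, N7, O4, C3 and C9. Keep your eye on those atoms today. Here is the reaction as drawn: `CC/[CH:1]=[N+:7](/C)[O-:4].C[CH:3]=[CH2:9]>>CC[C@@H:1]1[N:7](C)[O:4][C@H:3](C)[CH2:9]1`. As drawn, from left to right, this step is a 1,3-dipolar cycloaddition of a nitrone to an alkene.

Take the left side apart. In the nitrone `CC/[CH:1]=[N+:7](/C)[O-:4]`, C1 is joined to N7 by a double bond; N7 carries the formal positive charge, O4 the formal negative charge, N7 also bears a methyl group, and C1 bears an ethyl group. In the alkene `C[CH:3]=[CH2:9]`, C3 and C9 share a double bond; C3 carries a methyl group and C9 is the methylene end. Notice that C1 and O4 are the two ends of the chain C1, N7, O4, and that C3 and C9 are the two atoms of the alkene's double bond.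

Now the right side. The product is a ring of five atoms with no formal charges left. Read it around: C1, N7, O4, C3, C9, and back to C1. Two bonds form, C1-C9 and O4-C3. C1-N7 drops to a single bond, and C9-C3 drops to a single bond. The transition state on this path is exo, the reference group being the methyl group on C3.

All of that comes straight off the drawing. The path itself comes from the calculation, and two conventions cover what you will hear next. The setting, unless another is named: electronic energy, B3LYP-D3(BJ)/def2-SVP, the gas phase, with a barrier measured from the complex of the two partners. Also, bond orders are Wiberg bond orders in the IAO basis.

Now follow the path from the reactant end. Look at C1 and C9, then at O4 and C3, the atoms of the two new bonds. 25% into the stretch of the path in which the bonds change, the electronic energy at B3LYP-D3(BJ)/def2-SVP in the gas phase stands at 10.4 kcal/mol above the complex of the two partners; C1-C9 is 2.46 Å long (bond order 0.14), O4-C3 is 2.39 Å long (0.13).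

Where does the transition state lie? 48% of the stretch of the path in which the bonds change lies before the transition state. How high does it stand? The calculation finds a barrier that comes to 14.4 kcal/mol in electronic energy above the complex of the two partners at B3LYP-D3(BJ)/def2-SVP in the gas phase. Beside it stands a barrier that comes to 17.8 kcal/mol in electronic energy above the complex of the two partners at ωB97M-V/def2-TZVP//B3LYP-D3(BJ)/def2-SVP in the gas phase. Is that transition state early or late? Early or late is judged here by the bond orders: on average the two forming bonds have come 37% of their way at the transition state (early under 40%, late over 60%), which makes it early; the place on the way, in per cent of the stretch, is a second measure. The path has a single stage.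

Return to C1 and C9, and to O4 and C3, on the other side of the transition state. 74% into the stretch of the path in which the bonds change, the electronic energy at B3LYP-D3(BJ)/def2-SVP in the gas phase stands at 3.3 kcal/mol above the complex of the two partners; C1-C9 is 1.82 Å long (bond order 0.79), O4-C3 is 1.91 Å long (0.63). At 74% of that stretch the path is not yet at its end: the energy there lies 27.8 kcal/mol above the minimum at the product end of the path. For this step you get a reaction energy of -24.5 kcal/mol in electronic energy between the minima at the two ends of the path at B3LYP-D3(BJ)/def2-SVP in the gas phase.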